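`CS[C:1](=[S:3])[O:4][c:5]1cccc(-c2ccncc2)c1`

C5-S3 and C5-O4 are the two bonds at issue in `CS[C:1](=[S:3])[O:4][c:5]1cccc(-c2ccncc2)c1>>CS[C:1]([S:3][c:5]1cccc(-c2ccncc2)c1)=[O:4]`.

The step drawn here, read from left to right, is a 1,3 shift of an aryl group from oxygen to sulfur in O-aryl thiono compounds.

What is the molecule on the left? Its central carbon, C1, has three neighbours: the sulfur of a methylthio group by a single bond, S3 by a double bond, and O4 by a single bond. S3 is terminal, with C1 as its only partner. O4 links C1 to C5, a carbon of a benzene ring.

What does that benzene ring carry? It bears one substituent, a pyridine ring, joined through the pyridine carbon opposite the nitrogen. The substituent stands meta to C5, and each ring neighbour of C5 bears a hydrogen.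

What is the molecule on the right? C1 again has three neighbours, now the methylthio sulfur, O4 by a double bond, and S3 by a single bond. O4 is terminal here, and S3 links C1 to C5. The central carbon of this carbonyl group therefore carries two sulfur atoms, one with a methyl group and one with the pyridyl-substituted benzene ring.

Which bonds are new and which are gone? C5-S3 is the new bond, and C5-O4 is lost: C5 passes from O4 to S3. What happens at C1 as drawn? O4-C1 rises to a double bond, and C1-S3 drops to a single bond.

The two levels differ in how the energy is computed, not in the structures: the geometries are those of B3LYP-D3(BJ)/def2-SVP; all energies are electronic energies in the gas phase; each reaction energy is taken between the reactant and the product, each at its lowest located minimum.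

For this step the calculation gives a reaction energy of -13.5 kcal/mol at B3LYP-D3(BJ)/def2-SVP and of -15.0 kcal/mol at ωB97M-V/def2-TZVP; that is a shift of -1.5 kcal/mol.

Within the class, over 253 counted steps, the shift has a median of -1.4 kcal/mol, eight of ten from -1.9 kcal/mol to -1.0 kcal/mol; this step is among those counted and lies inside that span.

For a further step in this class, take 1.4 kcal/mol off its reaction energy at B3LYP-D3(BJ)/def2-SVP to estimate the one at ωB97M-V/def2-TZVP, with a margin of 0.5 kcal/mol (how far that span reaches from its median); the margin tells how well the one level can stand in for the other in this class, not how accurate either is.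

This step by the rule: -13.5 kcal/mol less 1.4 kcal/mol comes to -14.9 kcal/mol, where ωB97M-V/def2-TZVP gives -15.0 kcal/mol, a gap of 0.1 kcal/mol, inside the margin; taken over unchanged, the value at B3LYP-D3(BJ)/def2-SVP would lie 1.5 kcal/mol from the one at ωB97M-V/def2-TZVP.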